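`C=C[C:8]#[N+:4][O-:7].C[C@@H](Br)[CH:5]=[O:6]`

The bonds to account for are C8-O6 and O7-C5 in `C=C[C:8]#[N+:4][O-:7].C[C@@H](Br)[CH:5]=[O:6]>>C=C[C:8]1=[N:4][O:7][C@H:5]([C@@H](C)Br)[O:6]1`. As drawn, from left to right, this step is a 1,3-dipolar cycloaddition of a nitrile oxide to a carbonyl group. Starting with the nitrile oxide: C8 carries a vinyl group and is triple-bonded to N4, which has a formal plus charge, and N4 is bonded to O7, which has a formal minus charge. The carbonyl partner is an aldehyde. C5 is double-bonded to O6 and carries one hydrogen and a neighbouring carbon, a stereocentre as drawn, that holds bromine, a methyl group and a hydrogen. C8-O6 forms at one end of the dipole and O7-C5 forms at the other, and no bond breaks outright. O6-C5 drops to a single bond, and C8-N4 is drawn triple on the left and double on the right. New in the product is a five-membered ring with no formal charges anywhere in it. C8 now bears O6 and a double bond to N4 beside its vinyl group, and C5, bonded to both O6 and O7, is a new stereocentre. On geometries from B3LYP-D3(BJ)/def2-SVP throughout: electronic energies in the gas phase, with barriers from the separated molecules. -3.2 kcal/mol: by so much this step's barrier moves from M06-2X/def2-TZVP, 12.8 kcal/mol, to ωB97M-V/def2-TZVP, 9.6 kcal/mol. Among the 69 steps of its class computed alike the median move is -3.2 kcal/mol; between -3.7 kcal/mol and -2.6 kcal/mol lie eight of ten: this step lies inside that span. Take the barrier at M06-2X/def2-TZVP of a next step computed alike and add the median of its class; the barrier at ωB97M-V/def2-TZVP should lie within 0.6 kcal/mol of that: it held in eight of ten or more of these steps. Taken as it is, this step's barrier at M06-2X/def2-TZVP misses the one at ωB97M-V/def2-TZVP by 3.2 kcal/mol; adding the median gives 9.6 kcal/mol and leaves 0.0 kcal/mol: within the allowance. This step is itself among the 69 steps counted.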